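`CC(=O)[C:2]#[N+:7][N-:8]C.N#C[C:6](C#N)=[CH2:5]`

C2-C6 and N8-C5 are the two bonds to be made in `CC(=O)[C:2]#[N+:7][N-:8]C.N#C[C:6](C#N)=[CH2:5]>>CC(=O)[C:2]1=[N:7][N:8](C)[CH2:5][C:6]1(C#N)C#N`.

The step drawn here, read from left to right, is a 1,3-dipolar cycloaddition of a nitrile imine to an alkene.

What are the two molecules on the left? The nitrile imine `C[N-:8][N+:7]#[C:2]C(C)=O` has a chain of three reacting-end and central atoms: C2 is drawn triple-bonded to N7, which carries a positive formal charge, and N7 is bonded to N8, which carries a negative formal charge. The alkene `[CH2:5]=[C:6](C#N)C#N` has its double bond between C6 and C5.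

What sits at the reacting atoms? C2 bears an acetyl group, joined through the carbonyl carbon, and N8 bears a methyl group. C6 bears two cyano groups, and C5 is a methylene end with two hydrogens.

What stands on the right? The product `CC(=O)[C:2]1=[N:7][N:8](C)[CH2:5][C:6]1(C#N)C#N` is a single molecule with no formal charge on any atom, and its five-membered ring is made up of C2, N7, N8, C5 and C6. C6 has four carbon neighbours: C2, C5 and the two cyano carbons. N8 has three neighbours: N7, the methyl carbon and C5.

What becomes of the bonds already present? No bond is drawn as breaking. C6-C5 drops to a single bond. C2-N7, drawn triple on the left, is drawn double on the right.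

One set of geometries, optimised at B3LYP-D3(BJ)/def2-SVP, serves both levels; reaction energies are differences between the separate, relaxed molecules of the two sides; the energies are electronic, in the gas phase.

This step's reaction energy reads -60.1 kcal/mol at B3LYP-D3(BJ)/def2-SVP and -52.2 kcal/mol at B3LYP-D3(BJ)/def2-TZVP: a shift of +7.9 kcal/mol.

In this class, with 323 steps counted, the shift has a median of +6.8 kcal/mol, eight of ten from +5.8 kcal/mol to +9.1 kcal/mol; among those counted, this step lies inside that span.

With a further step of this class in hand, the estimate of the reaction energy at B3LYP-D3(BJ)/def2-TZVP is the value at B3LYP-D3(BJ)/def2-SVP plus 6.8 kcal/mol, with a margin of 2.3 kcal/mol, that span's farthest reach from its median; what the margin covers is the shift's spread among the counted steps, not the error of either level.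

Worked on this step, -60.1 kcal/mol plus 6.8 kcal/mol makes -53.3 kcal/mol; the value computed at B3LYP-D3(BJ)/def2-TZVP is -52.2 kcal/mol; the two values lie 1.1 kcal/mol apart, inside the margin. B3LYP-D3(BJ)/def2-TZVP puts this step's reaction energy too high: on the same geometries ωB97M-V/def2-TZVP gives -64.9 kcal/mol.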